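`CCC(=O)/[CH:6]=[CH:9]/[CH2:8][SiH:7](C)C>>CCC(=O)[C@@H:6]([CH:9]=[CH2:8])[SiH:7](C)C`

`CC(C)C/[CH:6]=[CH:9]/[CH2:8][SiH:7](C)C>>CC(C)C[C@H:6]([CH:9]=[CH2:8])[SiH:7](C)C`

Read from left to right, both reactions drawn here are of one class: each is a 1,3-silyl shift of an allylsilane.

The two structures differ in the group on C6 and nowhere else. The propanoyl member carries there a carbonyl carbon bearing an ethyl group, joined to C6 through that carbonyl carbon. The isobutyl member carries a methylene carbon joined to a carbon with two methyl groups. Each molecule is an open chain with a double bond between C6 and C9. C9 is joined by a single bond to C8, a methylene carbon, and C8 holds Si7. That silicon bears two methyl groups and one hydrogen, and all three stay on it. In both reactions the silicon passes from one end of the three carbons C8, C9 and C6 to the other. Si7-C6 forms and Si7-C8 breaks. C8-C9 rises to a double bond, and C9-C6 drops to a single bond. The varied group therefore sits directly on a reacting atom, the one that takes up the silicon. No bond within that group changes as drawn. Each product has a terminal vinyl unit, made up of C9 and C8, on C6. C6 in each product holds four different substituents: the silicon, a hydrogen, the vinyl unit and the varied group.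

The barriers are told in electronic energy, all of them at B3LYP-D3(BJ)/def2-SVP; for either member a barrier is the height above the reactant at its lowest located minimum; no structure is optimised anew in the solvent model: the geometries are the gas-phase ones; at 1.0 kcal/mol or less a gap counts as too close to call.

In the gas phase one finds a barrier of 43.0 kcal/mol for the propanoyl member and of 51.3 kcal/mol for the isobutyl member, a gap of 8.3 kcal/mol with the propanoyl member as the lower.

The barriers in a conductor-like polarizable continuum model of toluene are 42.3 kcal/mol for the propanoyl member and 51.0 kcal/mol for the isobutyl member: the two lie 8.7 kcal/mol apart, and the propanoyl member has the lower barrier.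

Going from the gas phase to the conductor-like model of toluene, the barrier of the propanoyl member moves by -0.7 kcal/mol, that of the isobutyl member by -0.3 kcal/mol; the gap between the two, counted as the isobutyl member's barrier less the propanoyl member's, changes from +8.3 kcal/mol to +8.7 kcal/mol, by 0.4 kcal/mol.

Taking the counted pairs of the class together, 245 pairs of 186 reactions, a barrier's move has a median size of 0.6 kcal/mol, a gap's move one of 0.2 kcal/mol, and eight of ten gaps move by no more than 0.5 kcal/mol; of the 158 pairs whose gap is called in the gas phase, the order is kept in the conductor-like model of toluene by 154, turned round by none and too close to call for 4; this pair is one of those counted.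

When a further pair of the class is taken up, the gap in the conductor-like model of toluene is estimated as the gap in the gas phase, plus or minus 0.5 kcal/mol in eight cases of ten; a single barrier is another matter: its median move, 0.6 kcal/mol, is at least twice the gap's, 0.2 kcal/mol; what is counted is how the change of medium carries through a pair, not the error of the continuum model.

Here the gap moves by 0.4 kcal/mol and so lies within the 0.5 kcal/mol that eight of ten keep; the propanoyl member has the lower barrier in the gas phase and in the conductor-like model of toluene alike: the order holds.

How often such an estimate holds was counted on some computed cases of the class; for further cases it may hold less often.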